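Notes to self on the ring opening of `[H]/N=C1\OC[C@@]12CN2`. Start at the reactant end, with every bond still as drawn. With labels the molecule is `[H]/N=C1\[O:6][CH2:1][C@@:9]12CN2`. There are two rings that share one atom, C9. One is a four-membered ring: C9, the imine carbon, O6 and C1. The other is a three-membered ring made of C9, a methylene carbon and a nitrogen. C1 is a methylene carbon, bonded to O6 and to C9, and H1 is one of its hydrogens. C9 carries no hydrogen at this end.

The product is `[H]/N=C(\[O+:6]=[CH-:1])[C@H:9]1CN1`. Reading the two drawings side by side: C1-C9 breaks, so the four-membered ring is gone. C1-H1 breaks and C9-H1 forms, so H1 moves from C1 to its neighbour C9. The three-membered ring with the nitrogen stays as it is, and so does the imine. C1 ends up bonded to O6 and one remaining hydrogen, drawn with a formal negative charge, and O6 is drawn with a formal positive charge. O6-C1 rises to a double bond in the drawing. At the transition state C1, H1 and C9 make a three-membered ring, and O6-C1 lies outside it.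

Questions to carry along the path. How high is the climb? Where does the transition state lie in the stretch in which the bonds change? Where do H1 and the two carbons stand at the top, and where do they stand close to the product end? Does the path have one stage or several?

Two conventions, so I do not have to look them up again: barriers are counted from the minimum at the reactant end of the path; unless something else is named they are given in electronic energy, in the gas phase, at B3LYP-D3(BJ)/def2-SVP. Also, bond orders are Wiberg bond orders in the IAO basis.

On the shape of the path, the path runs in one stage. As for the location of the top, the transition state lies at 49% of the stretch of the path in which the bonds change, and judged by how far the bond changes have come, the transition state is central.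

Now the point next to the top. The thing to look at is the triangle C1, H1, C9: how long each of its three sides is, and how much bond order each side holds. In the calculation, 51% into the stretch of the path in which the bonds change, the electronic energy at B3LYP-D3(BJ)/def2-SVP in the gas phase stands at 85.5 kcal/mol above the minimum at the reactant end of the path; C9-H1 is 1.22 Å long (bond order 0.57), C1-H1 is 1.41 Å long (0.36), C1-C9 is 2.19 Å long (0.34).

For each bond there is also a halfway mark. C1-C9 reaches half of its change at 42% of the stretch of the path in which the bonds change. C1-H1 reaches half of its change at 45% of that stretch, and C9-H1 reaches half of its change at 46% of that stretch.

The height itself: the path's own top corresponds to an 85.5 kcal/mol barrier in electronic energy above the minimum at the reactant end of the path at B3LYP-D3(BJ)/def2-SVP in the gas phase. A single-point energy on the same geometries yields an 87.8 kcal/mol barrier in electronic energy above the minimum at the reactant end of the path at ωB97M-V/def2-TZVP//B3LYP-D3(BJ)/def2-SVP in the gas phase.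

Next, move on to the product end of the stretch. What to check there is the distance of H1 from its old carbon, the distance between the two carbons that used to close the four-membered ring, and the energy that remains relative to the starting minimum. The computed path has this: 97% into the stretch of the path in which the bonds change, the electronic energy at B3LYP-D3(BJ)/def2-SVP in the gas phase stands at 78.0 kcal/mol above the minimum at the reactant end of the path; C9-H1 is 1.11 Å long (bond order 0.87), C1-H1 is 1.93 Å long (0.06), C1-C9 is 2.47 Å long (0.07).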